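`N1[C@H:8]([C:1]#[CH:6])[C@@H:3]1[C:7]#[CH:4]`

Two bonds carry the change of skeleton in this rearrangement: C4-C6 forms and C3-C8 breaks. In the reactant `N1[C@H:8]([C:1]#[CH:6])[C@@H:3]1[C:7]#[CH:4]`, C3 and C8 are the two carbon atoms of a three-membered ring that is completed by nitrogen, and each of them bears an ethynyl group, C7 with its terminal C4 on C3, and C1 with its terminal C6 on C8. Joining the two terminal carbons while the ring bond between C3 and C8 opens leaves the nitrogen attached to both of its former neighbours, so the product `N1[CH:8]=[C:1]=[CH:6][CH:4]=[C:7]=[CH:3]1` is a seven-membered ring. As drawn, the triple bonds C4-C7 and C1-C6 each drop to a double bond, whereas C7-C3 and C8-C1 each rise to a double bond; C7 and C1 thus become the central atoms of two cumulated units. At the saddle point the reacting atoms C4, C6, C1, C8, C3 and C7 form a ring of six.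

The structures alone leave the energetics open. How high is the barrier of this step, and how does the product stand against the reactant? How much does either number depend on the functional and basis set applied to the stationary points? A convention is needed here: barriers are counted from the minimum at the reactant end of the path; unless something else is named they are given in electronic energy, in the gas phase, at B3LYP-D3(BJ)/def2-SVP.

At the level of the optimisation itself, the calculation gives a 28.4 kcal/mol barrier in electronic energy above the minimum at the reactant end of the path at B3LYP-D3(BJ)/def2-SVP in the gas phase. The same treatment yields a reaction energy of 9.5 kcal/mol in electronic energy between the minima at the two ends of the path at B3LYP-D3(BJ)/def2-SVP in the gas phase.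

The next case keeps functional and basis set and omits the dispersion correction. The calculation then gives a 30.3 kcal/mol barrier in electronic energy above the minimum at the reactant end of the path at B3LYP/def2-SVP//B3LYP-D3(BJ)/def2-SVP in the gas phase. Set against the level of the geometries, going from B3LYP-D3(BJ)/def2-SVP to B3LYP/def2-SVP//B3LYP-D3(BJ)/def2-SVP, in electronic energy in the gas phase, raises the barrier, counted from the minimum at the reactant end of the path, by 1.9 kcal/mol. For the two end points it finds a reaction energy of 12.2 kcal/mol in electronic energy between the minima at the two ends of the path at B3LYP/def2-SVP//B3LYP-D3(BJ)/def2-SVP in the gas phase.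

The remaining case changes both the functional and the basis set. Here the calculation gives a 34.0 kcal/mol barrier in electronic energy above the minimum at the reactant end of the path at M06-2X/def2-TZVP//B3LYP-D3(BJ)/def2-SVP in the gas phase, and for the end points a reaction energy of 21.7 kcal/mol in electronic energy between the minima at the two ends of the path at M06-2X/def2-TZVP//B3LYP-D3(BJ)/def2-SVP in the gas phase. As for the barrier, going from B3LYP-D3(BJ)/def2-SVP to M06-2X/def2-TZVP//B3LYP-D3(BJ)/def2-SVP, in electronic energy in the gas phase, raises the barrier, counted from the minimum at the reactant end of the path, by 5.6 kcal/mol.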